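Two molecules enter the step, and the groups on and next to their reacting atoms stand in the drawing: `CS(=O)(=O)[N:8]=[N+:7]=[N-:6].C[C:3]#[C:1]c1cccc(C#N)c1>>CS(=O)(=O)[n:8]1[n:7][n:6][c:3](C)[c:1]1-c1cccc(C#N)c1`. The step drawn here, read from left to right, is a 1,3-dipolar cycloaddition of an azide to an alkyne.

The azide, `CS(=O)(=O)[N:8]=[N+:7]=[N-:6]`, is a chain of three nitrogens. N8 at one end carries a methanesulfonyl group, whose sulfur atom, with its two oxygens and a methyl group, is bonded directly to N8. N7, in the middle of the chain, bears the formal positive charge and is double-bonded to both neighbours. N6 at the other end bears the formal negative charge and has no substituent. The alkyne, `C[C:3]#[C:1]c1cccc(C#N)c1`, carries a different group on each carbon of its triple bond. C3 carries a methyl group. C1 carries a benzene ring, and that ring has a cyano group in the meta position to the point where the alkyne is attached. Neither alkyne carbon bears a hydrogen. The cyano group is joined to the benzene ring through its carbon and has no part in the bonds that change.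

Two bonds form in this step, and they join the ends of the azide chain to the two carbons of the triple bond. N8-C1 links the nitrogen bearing the methanesulfonyl group to the carbon bearing the benzene ring, and N6-C3 links the unsubstituted nitrogen to the carbon bearing the methyl group. No bond breaks as drawn. The product, `C[c:3]1[n:6][n:7][n:8](S(C)(=O)=O)[c:1]1-c1cccc(C#N)c1`, holds a new five-membered ring, a triazole built from N8, N7, N6, C3 and C1. In it N8 bears the methanesulfonyl group, C3 the methyl group and C1 the meta-cyanophenyl group, and C1-C3, the triple bond of the alkyne, is now a bond of the ring.

Geometries from B3LYP-D3(BJ)/def2-SVP; on them electronic energies in the gas phase, barriers from the separated molecules. This step's barrier reads 14.5 kcal/mol at B3LYP-D3(BJ)/def2-SVP and 18.5 kcal/mol at B3LYP-D3(BJ)/def2-TZVP, a move by +4.0 kcal/mol. In its class, 131 steps computed alike, the same change comes to +3.6 kcal/mol in the median and to between +3.0 kcal/mol and +4.9 kcal/mol in eight of ten: this step lies inside that span. What to allow for on a next step of this class computed alike: 1.3 kcal/mol around the barrier at B3LYP-D3(BJ)/def2-SVP with the class's median added, as in eight of ten or more of these steps. For this step too the sum came within the allowance: 18.1 kcal/mol, 0.4 kcal/mol from its barrier at B3LYP-D3(BJ)/def2-TZVP; with nothing added the two barriers lie 4.0 kcal/mol apart; this step is one of the 131 steps counted.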